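Notes to self on a hydrogen shift from sulfur to silicon, two members, one change.

What the drawing gives: `COc1cccc(CC[S@@H+:1][SiH2-:4])c1>>COc1cccc(CC[S:1][SiH3:4])c1`. S1 carries a formal plus charge and Si4 a formal minus charge, and the two atoms are bonded to each other. S1 also bears H1 and a methylene carbon, and Si4 bears two hydrogens of its own. The methylene carbon starts a chain of two methylene carbons, and that chain ends on an aromatic ring. As drawn, S1-H1 breaks and Si4-H1 forms: H1 moves from sulfur to silicon.

The other member is `Fc1ccccc1CC[SH+:1][SiH2-:4]`. The change sits on the ring: 3-methoxyphenyl in one member, 2-fluorophenyl in the other. That ring is two methylene carbons away from S1. The changed group therefore stands on no atom that gains or loses a bond, and next to none.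

Open questions. How high is each barrier? What happens at each transition state to the bond on the sulfur side, and to the bond on the silicon side? Where does each member end up?

Energies come in here. Throughout these notes, energies are given in electronic energy at ωB97M-V/def2-TZVP//B3LYP-D3(BJ)/def2-SVP in the gas phase and a barrier is counted from the reactant at its lowest located minimum, unless something else is named. Swapping the ring, going from the 3-methoxyphenyl member to the 2-fluorophenyl member raises the barrier in electronic energy above the reactant at its lowest located minimum at ωB97M-V/def2-TZVP//B3LYP-D3(BJ)/def2-SVP in the gas phase by 1.2 kcal/mol, from 20.7 kcal/mol to 21.9 kcal/mol.

Now the two transition states, where the bond orders are of Wiberg's kind, in the IAO basis and the charges are IAO charges, at B3LYP-D3(BJ)/def2-SVP. The ring hangs on the sulfur side of H1. The bond to ask about next is S1-H1. The calculation has it this way: S1-H1 at the transition state of the 2-fluorophenyl member, 1.61 Å, is shorter than that bond at the transition state of the 3-methoxyphenyl member, 1.66 Å.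

Then the silicon side, together with the moving hydrogen itself: the two members are about the same in the Si4-H1 distance and the charge on H1, all at the transition state.

How evenly do the two bonds change in each member? Here, at the transition state of the 3-methoxyphenyl member, S1-H1 and Si4-H1 are about equally far along, and Si4-H1 and S1-H1 are about equally far along at the transition state of the 2-fluorophenyl member. Placed on the path, the transition state of the 3-methoxyphenyl member is late, and the transition state of the 2-fluorophenyl member is central.

Charges at the sulfur end next: the charge on S1 at the transition state of the 3-methoxyphenyl member, -0.06 e, is more negative than that at the transition state of the 2-fluorophenyl member, -0.03 e. The silicon end carries 0.19 e on Si4 at the transition state of the 3-methoxyphenyl member and 0.17 e on Si4 at the transition state of the 2-fluorophenyl member.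

Where does the step end? Both formal charges are gone in the product, and H1 sits on silicon, as in `COc1cccc(CCS[SiH3])c1`. Comparing the two ends of the step, the reaction energy in electronic energy between the reactant and the product, each at its lowest located minimum at ωB97M-V/def2-TZVP//B3LYP-D3(BJ)/def2-SVP in the gas phase for the 3-methoxyphenyl member, -44.8 kcal/mol, is lower than that for the 2-fluorophenyl member, -41.5 kcal/mol.

Last comes the method used for the geometries, where the barrier in electronic energy above the reactant at its lowest located minimum at B3LYP-D3(BJ)/def2-SVP in the gas phase for the 2-fluorophenyl member, 18.9 kcal/mol, is higher than that for the 3-methoxyphenyl member, 16.1 kcal/mol.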